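`COC(=O)C[C:9]#[C:8][CH2:2][O:4][C:5](C)=[CH2:3]>>COC(=O)C[C:9]([CH2:3][C:5](C)=[O:4])=[C:8]=[CH2:2]`

`CC(=O)c1ccc([C:9]#[C:8][CH2:2][O:4][C:5](C)=[CH2:3])cc1>>CC(=O)c1ccc([C:9]([CH2:3][C:5](C)=[O:4])=[C:8]=[CH2:2])cc1`

The two reactions drawn here belong to one class: read from left to right, each is a propargyl Claisen-type [3,3]-sigmatropic rearrangement to an allene.

The (methoxycarbonyl)methyl member and the 4-acetylphenyl member share one reacting chain, an isopropenyl ether of a propargyl alcohol. In each reactant the methylene carbon C2 is bonded to O4 and to the alkyne carbon C8, and O4 is bonded to C5. C5 carries a methyl group and a double bond to the terminal methylene carbon C3. A triple bond joins C8 to C9, and C3 and C9, the two ends of the chain, are unbonded. In both members a new bond C3-C9 forms and O4-C2 breaks. The reacting atoms C3, C5, O4, C2, C8 and C9 form a ring of six atoms at the transition state. Within the chain, C5-O4 rises to a double bond, C3-C5 drops to a single bond, C2-C8 rises to a double bond, and C8-C9 is drawn as a triple bond in the reactant and a double bond in the product. The one group that is changed stands on C9, an atom that gains a bond. In the (methoxycarbonyl)methyl member, C9 bears a methylene unit that carries a methyl ester. In the 4-acetylphenyl member, C9 bears a benzene ring directly, with an acetyl group at the ring position opposite C9. Each product is an allene with a terminal methylene at C2. Its C9 carries the changed group and a side chain ending in the methyl ketone built from C3, C5 and O4.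

The two barriers have the same kind of zero: the reactant at its lowest located minimum; both levels use one set of geometries, optimised at B3LYP-D3(BJ)/def2-SVP; all barriers here are electronic energies in the gas phase; which barrier is the lower is said only for gaps over 1.0 kcal/mol. At M06-2X/def2-TZVP, the (methoxycarbonyl)methyl member has a barrier of 31.8 kcal/mol and the 4-acetylphenyl member one of 34.7 kcal/mol: the (methoxycarbonyl)methyl member has the lower barrier, by 2.9 kcal/mol. The (methoxycarbonyl)methyl member's barrier stands at 30.1 kcal/mol and the 4-acetylphenyl member's at 33.0 kcal/mol at ωB97M-V/def2-TZVP: the (methoxycarbonyl)methyl member has the lower barrier, by 2.9 kcal/mol. With the change of level the (methoxycarbonyl)methyl member's barrier moves by -1.7 kcal/mol and the 4-acetylphenyl member's by -1.7 kcal/mol; the gap, the 4-acetylphenyl member's barrier less the (methoxycarbonyl)methyl member's, stays at +2.9 kcal/mol: unchanged to the tenth. Across 100 counted pairs of 73 reactions in this class, the same change of level moves a barrier by 1.5 kcal/mol in the median and a pair's gap by 0.2 kcal/mol, sizes without sign; eight of ten gaps move by 0.6 kcal/mol or less; 78 of the pairs have a gap that is called at M06-2X/def2-TZVP: at ωB97M-V/def2-TZVP the order is kept in 74 of these, turned round in none and too close to call in 4; the class's count takes in this pair too. When a further pair of the class is taken up, the gap at M06-2X/def2-TZVP carries over to ωB97M-V/def2-TZVP as it is, within 0.6 kcal/mol in eight cases of ten; the barriers themselves move at least twice as far: 1.5 kcal/mol in the median against 0.2 kcal/mol; none of these numbers says how accurate either level is. Worked on this pair: a move of 0.0 kcal/mol, within the allowance of 0.6 kcal/mol; the pair's order holds: the (methoxycarbonyl)methyl member has the lower barrier at M06-2X/def2-TZVP and at ωB97M-V/def2-TZVP.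

How often such an estimate holds was counted on some computed cases of the class; for further cases it may hold less often.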